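`O=C[C:2]1([C:4](=O)[N:6]=[N+:9]=[N-:1])CC1>>[N:1]#[N:9].O=C[C:2]1([N:6]=[C:4]=O)CC1`

`COC[C:2]1([C:4](=O)[N:6]=[N+:9]=[N-:1])CC1>>COC[C:2]1([N:6]=[C:4]=O)CC1.[N:9]#[N:1]`

The two reactions shown share their class: either one, taken from left to right as drawn, is a Curtius rearrangement.

Both reactions are drawn on the same set of labelled atoms: C2 is a carbon of a three-membered ring, and on the left-hand side it bears the carbonyl carbon C4, whose chain runs on through N6 and N9 to the terminal N1 of an acyl azide. That left-hand side is one molecule in each reaction, in the formyl member and the methoxymethyl member alike. The right-hand side holds two molecules: molecular nitrogen, made of N9 and N1, and an isocyanate with its nitrogen N6 on C2. The bond C2-N6 is new on the right-hand side. The bonds C2-C4 and N6-N9 are gone. C4-N6, single on the left-hand side, rises to a double bond; N9-N1, double on the left-hand side, rises to a triple bond. The one group that is changed is the second substituent on C2: a formyl group in the formyl member, a methoxymethyl group in the methoxymethyl member. In each member it stands directly on C2, an atom whose bonds change, on both sides of the reaction.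

What is compared throughout is the electronic reaction energy at B3LYP-D3(BJ)/def2-SVP; a reaction energy is, for both members, the difference between the separate, relaxed molecules of the two sides, left-hand side subtracted from right-hand side; the same structures, those optimised in the gas phase, are used in both media; lower means more negative or less positive, and a lower member is named only where the two differ by more than 1.0 kcal/mol.

The reaction energies in the gas phase are -43.1 kcal/mol (the formyl member) and -41.7 kcal/mol (the methoxymethyl member): a difference of 1.4 kcal/mol, and the formyl member lies lower.

In a conductor-like polarizable continuum model of acetonitrile, -43.8 kcal/mol is computed as the reaction energy of the formyl member, -42.6 kcal/mol as that of the methoxymethyl member: the formyl member is lower in reaction energy by 1.2 kcal/mol.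

Run the methoxymethyl member's reaction forwards and the formyl member's backwards, on paper: the energy of that exchange is the methoxymethyl member's reaction energy less the formyl member's.

The step from the gas phase to the conductor-like model of acetonitrile changes the reaction energy of the formyl member by -0.7 kcal/mol and that of the methoxymethyl member by -0.9 kcal/mol; that takes the difference from +1.4 kcal/mol to +1.2 kcal/mol: a change of 0.2 kcal/mol.

Within the class (297 counted pairs from 203 reactions), the median shift of a reaction energy is 0.6 kcal/mol in size, the median change of a difference 0.4 kcal/mol; eight in ten differences change by 0.9 kcal/mol or less; of 148 pairs with a lower member in the gas phase, that member is still the lower in the conductor-like model of acetonitrile in 124, the other one in none, and the call is too close in 24; this pair is one of the pairs counted for the class.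

On a further pair from this class, no correction is applied: the difference in the gas phase is taken over in the conductor-like model of acetonitrile, and eight times out of ten that misses by 0.9 kcal/mol or less; of the 148 ranked pairs the ranking survives in 124; a difference changes by 0.4 kcal/mol in the median, a reaction energy on its own shifts by 0.6 kcal/mol: more, though not twice as much; whether the continuum model is right in itself, these counts do not say.

The rule, applied to this pair, misses by 0.2 kcal/mol, within the 0.9 kcal/mol allowed; the formyl member stays the lower member, in the gas phase and in the conductor-like model of acetonitrile.

How often such an estimate holds was counted on some computed cases of the class; for further cases it may hold less often.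

The gas-phase reaction energies are better taken from ωB97M-V/def2-TZVP, which on the same geometries gives -52.1 kcal/mol for the formyl member and -51.2 kcal/mol for the methoxymethyl member.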